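What did the forecaster have? It had the drawn reaction, the bonds that change, the level and the medium. It had no number from the calculation: no energy, no distance, no charge. So I start where it started, with the drawing: `C=C[C:4](C(=O)OC)=[N+:9]=[N-:6].CCOC[C:7]#[CH:3]>>C=C[C@:4]1(C(=O)OC)[N:9]=[N:6][CH:3]=[C:7]1COCC`.

The step drawn here, read from left to right, is a 1,3-dipolar cycloaddition of a diazo compound to an alkyne.

Partner A is `C=C[C:4](=[N+:9]=[N-:6])C(=O)OC`, which bears C4, N6 and N9, and partner B is `[CH:3]#[C:7]COCC`, which bears C3 and C7.

I read the drawing atom by atom. C4 is the diazo carbon. It carries a vinyl group and the ester group, and it is double-bonded to N9. N9 is the middle nitrogen, and N6 is the terminal one. On the other side, C3 is the alkyne carbon that bears hydrogen. C7 is the alkyne carbon that bears the methylene with the ether oxygen. Two bonds form: C4-C7 and N6-C3. That closes a ring of five atoms: C4, N9, N6, C3 and C7. C4-N9 drops to a single bond, and C7-C3 drops from a triple to a double bond. C4 ends up bearing the vinyl group, the ester group, N9 and C7.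

How did the forecaster argue from there? The forecaster reasoned that the vinyl and ester groups on C4 would stabilise the dipole. It reasoned that disrupting that conjugation would cost energy at the transition state. The forecaster judged the alkyne unactivated. It thought the partners would offer no strongly matched pair of orbitals. The forecaster concluded that the barrier should be set by that mismatch. The forecaster reasoned that C4 would be the nucleophilic end of the dipole and N6 the electrophilic end. It expected C4-C7 to be the shorter forming bond at the transition state and N6-C3 the longer. The forecaster pictured the ring as already defined, and it concluded that the transition state would be central.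

I leave the forecast there and turn to the calculation. The optimised saddle point has a single imaginary frequency of 448i cm-1. Along the path the bonds change in one stage.

Energy is my next question. The level is ωB97M-V/def2-TZVP//B3LYP-D3(BJ)/def2-SVP in the gas phase, the energies are given in electronic energy and a barrier is counted from the separated molecules, unless something else is named. How high is the climb? The barrier in electronic energy above the separated molecules in the gas phase, always with the saddle point and the minima on both sides as optimised at B3LYP-D3(BJ)/def2-SVP, comes to 14.3 kcal/mol at B3LYP-D3(BJ)/def2-SVP, 22.8 kcal/mol at B3LYP/6-31G(d), 20.1 kcal/mol at M06-2X/6-311+G(d,p), 22.5 kcal/mol at M06-2X/def2-TZVP and 20.0 kcal/mol at ωB97M-V/def2-TZVP. The blind forecast of 19.0 kcal/mol for the barrier in electronic energy above the separated molecules at ωB97M-V/def2-TZVP//B3LYP-D3(BJ)/def2-SVP in the gas phase came out 1.0 kcal/mol too low, which counts as a hit.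

I also want the whole step from end to end. The calculation has a reaction energy of -44.1 kcal/mol in electronic energy between the separate, relaxed molecules of the two sides at ωB97M-V/def2-TZVP//B3LYP-D3(BJ)/def2-SVP in the gas phase.

Next I split the climb into its parts. The 22.2 kcal/mol of electronic energy to distort partner A, the 12.2 kcal/mol of electronic energy to distort partner B and the electronic interaction energy of -20.1 kcal/mol between them add up to the barrier of 14.3 kcal/mol in electronic energy above the separated molecules at B3LYP-D3(BJ)/def2-SVP in the gas phase. Of the two partners, the electronic distortion energy of partner A at B3LYP-D3(BJ)/def2-SVP in the gas phase, 22.2 kcal/mol, is larger than that of partner B, 12.2 kcal/mol.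

Then the frontier orbitals. Which pairing lies closer? The gap from the HOMO of partner A to the LUMO of partner B at B3LYP-D3(BJ)/def2-SVP, 6.7 eV, is larger than the gap from the HOMO of partner B to the LUMO of partner A at B3LYP-D3(BJ)/def2-SVP, 5.2 eV.

Now the geometry at the top of the climb. I take the carbon-carbon distance to begin with, and I fix the scale from the far end of the path. There I find C4-C7 measuring 1.52 Å at the product end of the path. The optimised saddle point has C4-C7 measuring 2.32 Å at the transition state. As to this distance, the forecast of 2.25 Å for C4-C7 came out 0.07 Å too short, which counts as a hit.

The other forming bond gets the same treatment. The path ends with N6-C3 measuring 1.42 Å at the product end of the path. The saddle point has N6-C3 measuring 2.10 Å at the transition state. The forecast of 2.45 Å for N6-C3 came out 0.35 Å too long. The guess that C4-C7 would be the shorter forming bond at the transition state does not hold: N6-C3 is the shorter.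

Distances alone leave me short of a full account, so I go to bond orders. The bond orders are of Wiberg's kind, in the IAO basis and the charges are IAO charges, at B3LYP-D3(BJ)/def2-SVP. The forming bonds show a C4-C7 bond order of 0.26 at the transition state and an N6-C3 bond order of 0.36. The bonds already present in the partners show a C4-N9 bond order of 1.20, a C7-C3 bond order of 2.48 and an N9-N6 bond order of 2.27.

How far have the forming bonds come? C4-C7 has covered 27% of the way to its product bond order, and N6-C3 has covered 32% of the way to its product bond order. The calculation assigns a synchronicity of 0.91 at the transition state. The two forming bonds have made 30% of their change in bond order on average at the transition state.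

That brings me to the position of the saddle point on the path: the blind forecast that the transition state would be central does not hold: the saddle point is early.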